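Start with what sits where in `CC(C)(C)[CH:5]=[C:4]=O.CC(C)[CH:1]=[O:3]>>CC(C)[C@@H:1]1[C@H:5](C(C)(C)C)[C:4](=O)[O:3]1`: C5 carries a tert-butyl group and one hydrogen, and its neighbour C4 carries no hydrogen and no group at all, only C5 and an unlabelled oxygen. On the other molecule, C1 carries an isopropyl group and one hydrogen, and O3 is bonded to C1 alone. As drawn, from left to right, this step is a [2+2] cycloaddition of a ketene with a carbonyl compound to a beta-lactone.

The two molecules are the ketene `CC(C)(C)[CH:5]=[C:4]=O` and the aldehyde `CC(C)[CH:1]=[O:3]`, neither with a formal charge. In the ketene, C4 stands between two double bonds, one to C5 and one to the unlabelled oxygen. In the aldehyde, the double bond is C1-O3, the only one in that molecule. The tert-butyl group joins C5 through a carbon bearing three methyl groups; the isopropyl group joins C1 through a carbon bearing two methyl groups and a hydrogen. Both groups are saturated hydrocarbon groups.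

Two bonds form: C5-C1 links the substituted ketene carbon to the aldehyde carbon, and C4-O3 links the central ketene carbon to the aldehyde oxygen. C5-C4 drops to a single bond. C1-O3 drops to a single bond as well. Nothing is lost from either molecule, and the hydrogens on C5 and C1 stay on their carbons. New in the product `CC(C)[C@H:1]1[O:3][C:4](=O)[C@H:5]1C(C)(C)C` is a four-membered ring of C1, C5, C4 and O3, with C4 now a carbonyl carbon bonded to O3, and with C1 and C5 both stereocentres as drawn.

Counted from the separated molecules; in this class two molecules meet at the saddle point; all at B3LYP-D3(BJ)/def2-SVP in the gas phase, the geometries and harmonic frequencies too. Added here is the change in zero-point energy, the energy that a molecule's vibrations keep even at absolute zero. This reaction's barrier: 19.7 kcal/mol in electronic energy, 21.3 kcal/mol with zero-point energy; the correction is +1.6 kcal/mol. Four in five of 380 counted reactions of the class show a correction from +1.2 kcal/mol to +1.9 kcal/mol, median +1.6 kcal/mol. What to try on a further reaction of the class: add 1.6 kcal/mol, allow a margin of 0.4 kcal/mol; at least four cases in five stayed inside that. Here: 19.7 kcal/mol plus 1.6 kcal/mol makes 21.3 kcal/mol, against 21.3 kcal/mol computed: 0.0 kcal/mol apart, inside the margin.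

How often such an estimate holds was counted on some computed cases of the class; for further cases it may hold less often.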